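Notes to self on `C[CH:3]=[O:9].N[C:8]#[CH:4]>>C[CH:3]1[O:9][C:8](N)=[CH:4]1`. Start from the drawing. In `C[CH:3]=[O:9]` the carbonyl carbon C3 carries a methyl group and one hydrogen, and it is double-bonded to O9. In `N[C:8]#[CH:4]` the triple bond runs between C8 and C4; C8 bears the amino group, and C4 is the terminal carbon with a hydrogen. The product `C[CH:3]1[O:9][C:8](N)=[CH:4]1` is a four-membered ring holding one oxygen, with the methyl group still on C3 and the amino group still on C8.

Bond bookkeeping. C3-C4 forms and O9-C8 forms. C3-O9 drops to a single bond. C8-C4, drawn triple in the alkyne, is drawn double in the product. At the saddle point the reacting atoms C3, C4, C8 and O9 make a ring of four atoms.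

The saddle point and the minima on both sides were optimised at B3LYP-D3(BJ)/def2-SVP in the gas phase; each other level is a single point on those geometries. Questions to keep open: how high is the barrier, and by how much does the number move when the level changes?

Convention for these notes: what follows is electronic energy at B3LYP-D3(BJ)/def2-SVP in the gas phase wherever nothing else is named, with each barrier counted from the separated molecules.

Shifts come ahead of the absolute values. Staying with the same basis set, going from B3LYP-D3(BJ)/def2-SVP to B3LYP/def2-SVP//B3LYP-D3(BJ)/def2-SVP, in electronic energy in the gas phase, raises the barrier, counted from the separated molecules, by 3.8 kcal/mol. Then the second change of level: going from B3LYP-D3(BJ)/def2-SVP to ωB97M-V/def2-TZVP//B3LYP-D3(BJ)/def2-SVP, in electronic energy in the gas phase, moves the barrier, counted from the separated molecules, by 0.1 kcal/mol, which counts as about the same.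

Now the barriers themselves, same order of levels. At the geometry's own level the calculation gives a 32.3 kcal/mol barrier in electronic energy above the separated molecules at B3LYP-D3(BJ)/def2-SVP in the gas phase. Next in line stands a 36.2 kcal/mol barrier in electronic energy above the separated molecules at B3LYP/def2-SVP//B3LYP-D3(BJ)/def2-SVP in the gas phase. The remaining single point comes out as a 32.5 kcal/mol barrier in electronic energy above the separated molecules at ωB97M-V/def2-TZVP//B3LYP-D3(BJ)/def2-SVP in the gas phase.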